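The drawing first: `O=[c:9]1[o:4][n:1][c:8](-[c:6]2ccc(C3CCC3)o2)[o:2]1>>O=[C:9]=[O:4].c1c[c:6]([N:1]=[C:8]=[O:2])oc1C1CCC1`. C8 carries the furan ring through C6, and the far end of that furan bears a cyclobutyl group. C8 has N1 and O2 as its neighbours in a ring of five atoms. C9 stands between O2 and O4 and bears the carbonyl oxygen outside the ring. I read the two sides against each other and commit to a name. The step drawn here, read from left to right, is a loss of carbon dioxide from a dioxazolone to an isocyanate (the Lossen type).

Now the bonds, one at a time. C6-N1 forms. C6-C8 breaks. N1-O4 breaks. C9-O2 breaks. I count one bond that forms and three that break. C8-O2 rises to a double bond in the isocyanate. O4-C9 rises to a double bond in the carbon dioxide. The furan ring ends up on N1, and N1 now stands between C6 and C8.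

Next, the energy of all this. The saddle point and the minima on both sides were optimised at B3LYP-D3(BJ)/def2-SVP. Every other level here is a single point on those geometries. How high is the barrier at the geometry's own level? What does B3LYP-D3(BJ)/def2-TZVP give? What does PBE0-D3(BJ)/def2-TZVP give? How far does each stand from the geometry's own level? And what is the reaction energy each time?

Here the level is B3LYP-D3(BJ)/def2-SVP in the gas phase, energies are told in electronic energy and a barrier is measured from the reactant at its lowest located minimum, save where something else is named. I begin with the geometry's own level. For this step the calculation finds a barrier that comes to 40.7 kcal/mol above the reactant at its lowest located minimum, in electronic energy at B3LYP-D3(BJ)/def2-SVP in the gas phase. Across the whole step I have a reaction energy of -42.1 kcal/mol between the separate, relaxed molecules of the two sides, in electronic energy at B3LYP-D3(BJ)/def2-SVP in the gas phase.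

Now the basis set changes. The step shows a barrier that comes to 36.4 kcal/mol above the reactant at its lowest located minimum, in electronic energy at B3LYP-D3(BJ)/def2-TZVP//B3LYP-D3(BJ)/def2-SVP in the gas phase. Across the whole step I get a reaction energy of -45.1 kcal/mol between the separate, relaxed molecules of the two sides, in electronic energy at B3LYP-D3(BJ)/def2-TZVP//B3LYP-D3(BJ)/def2-SVP in the gas phase. I note the shift before moving on. From B3LYP-D3(BJ)/def2-SVP to B3LYP-D3(BJ)/def2-TZVP//B3LYP-D3(BJ)/def2-SVP the barrier, counted from the reactant at its lowest located minimum, falls by 4.3 kcal/mol; both barriers are in electronic energy in the gas phase.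

Last, I change the functional and keep that basis set. The step now shows a barrier that comes to 44.5 kcal/mol above the reactant at its lowest located minimum, in electronic energy at PBE0-D3(BJ)/def2-TZVP//B3LYP-D3(BJ)/def2-SVP in the gas phase. Its two sides are separated by a reaction energy of -37.3 kcal/mol between the separate, relaxed molecules of the two sides, in electronic energy at PBE0-D3(BJ)/def2-TZVP//B3LYP-D3(BJ)/def2-SVP in the gas phase. One shift remains to note. From B3LYP-D3(BJ)/def2-SVP to PBE0-D3(BJ)/def2-TZVP//B3LYP-D3(BJ)/def2-SVP the barrier, counted from the reactant at its lowest located minimum, rises by 3.8 kcal/mol; both barriers are in electronic energy in the gas phase.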